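Which number is "the barrier" of the step `C[c:9]1o[c:5](C)[cH:6][cH:8]1.COC(OC)[CH:3]=[O:4]>>COC(OC)[C@@H:3]1[C@@:9]2(C)O[C@:5](C)([CH:6]=[CH:8]2)[O:4]1`?

Two bonds form: C9-C3 and C5-O4. C3-O4 drops to a single bond, C9-C8 drops to a single bond, C6-C5 drops to a single bond, and C8-C6 rises to a double bond. C9 and C5 are the two ring carbons bonded to the ring oxygen, and each carries a methyl group. C3 carries the dimethoxymethyl group. As drawn, from left to right, this step is a hetero-Diels-Alder reaction of a diene with a heterodienophile. At the transition state the reacting atoms C9, C8, C6, C5, O4 and C3 form a ring of six atoms, and this transition state is endo, the reference group being the dimethoxymethyl group.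

How high is this saddle point? What becomes of that number as one kind of energy replaces another? And how far does it move when the zero of the count moves?

Unless something else is named, barriers are counted from the separated molecules and given in electronic energy, in the gas phase, at ωB97M-V/def2-TZVP//B3LYP-D3(BJ)/def2-SVP. The calculation places the saddle point at a 16.8 kcal/mol barrier at ωB97M-V/def2-TZVP//B3LYP-D3(BJ)/def2-SVP in the gas phase, in electronic energy, above the separated molecules.

The first correction is the vibrational zero point. The step then has an 18.5 kcal/mol barrier at ωB97M-V/def2-TZVP//B3LYP-D3(BJ)/def2-SVP in the gas phase, in electronic energy with zero-point energy, above the separated molecules. Thermal terms come next. The saddle point now stands at a 17.6 kcal/mol barrier at ωB97M-V/def2-TZVP//B3LYP-D3(BJ)/def2-SVP in the gas phase, in enthalpy, above the separated molecules. The entropy term enters after that, with every vibration treated as harmonic. The step now has a 32.0 kcal/mol barrier at ωB97M-V/def2-TZVP//B3LYP-D3(BJ)/def2-SVP in the gas phase, in free energy (harmonic, 1 atm), above the separated molecules.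

The treatment of low modes after Grimme gives each vibration an entropy between that of a harmonic oscillator and that of a free rotor, the closer to the rotor the softer the vibration, while zero-point energy and enthalpy stay harmonic. With this treatment the step has a 32.6 kcal/mol barrier at ωB97M-V/def2-TZVP//B3LYP-D3(BJ)/def2-SVP in the gas phase, in free energy (low modes after Grimme, 1 atm), above the separated molecules.

The standard state is the remaining choice among the kinds of energy. The harmonic treatment then gives a 30.2 kcal/mol barrier at ωB97M-V/def2-TZVP//B3LYP-D3(BJ)/def2-SVP in the gas phase, in free energy (harmonic, 1 M), above the separated molecules. The treatment of the low modes gives a 30.7 kcal/mol barrier at ωB97M-V/def2-TZVP//B3LYP-D3(BJ)/def2-SVP in the gas phase, in free energy (low modes after Grimme, 1 M), above the separated molecules.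

The second choice is the zero. The two partners can rest in a complex at the reactant end of the path, and that minimum is a starting point of its own. From it the saddle point stands at a 24.1 kcal/mol barrier at ωB97M-V/def2-TZVP//B3LYP-D3(BJ)/def2-SVP in the gas phase, in electronic energy, above the complex of the two partners. The same minimum also gives a 27.6 kcal/mol barrier at ωB97M-V/def2-TZVP//B3LYP-D3(BJ)/def2-SVP in the gas phase, in free energy (harmonic, 1 atm), above the complex of the two partners. How far apart do the two zeros lie? Counted from the complex of the two partners the barrier in electronic energy at B3LYP-D3(BJ)/def2-SVP in the gas phase is 9.5 kcal/mol higher than counted from the separated molecules. The depth of the complex is no sharp number here: in a double-zeta basis close partners borrow each other's basis functions, and that lowers both the complex and the transition state by a few kcal/mol against the separated molecules.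

Where does the step lead? The path has a reaction energy of 1.9 kcal/mol at ωB97M-V/def2-TZVP//B3LYP-D3(BJ)/def2-SVP in the gas phase, in electronic energy, between the minima at the two ends of the path. It also has a reaction energy of 8.8 kcal/mol at B3LYP-D3(BJ)/def2-SVP in the gas phase, in electronic energy, between the minima at the two ends of the path.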